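Which of the two new bonds in this step has come further by the time the system reaches its saddle point, and what does reaching that point cost? The step is `O=[N+]([O-])c1cccc([C:9]#[CH:3])c1.C1CO[BH:6]O1>>O=[N+]([O-])c1cccc([C:9](=[CH2:3])[B:6]2OCCO2)c1`. The step drawn here, read from left to right, is a hydroboration of an alkyne by a free monomeric borane, boron and hydrogen adding to one side over four centres. Partner A is `[CH:3]#[C:9]c1cccc([N+](=O)[O-])c1`, which bears C3 and C9, and partner B is `[BH:6]1OCCO1`, which bears H6 and B6.

Start with the drawing. Partner A carries a terminal carbon-carbon triple bond on a benzene ring, and a nitro group stands meta to it on that ring. C9 is the alkyne carbon attached to the ring; C3 is the terminal carbon and bears its own hydrogen. Partner B is a five-membered ring of one boron, two oxygen and two carbon atoms, and its boron also bears a hydrogen, H6. Reading the two sides against each other, two bonds form, C9-B6 and C3-H6, and one breaks, B6-H6. C9-C3 is drawn triple on the left and double on the right. In the product the boron stands on the carbon that holds the ring, and H6 stands on the terminal carbon.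

The drawing leaves three questions open. Which partner supplies electrons to the other as the four centres come together? How far has each of the three bonds travelled at the saddle point? Where between the two ends of the path does that point lie?

Take the electrons. The frontier orbitals offer a starting point: the gap from the HOMO of partner B to the LUMO of partner A at B3LYP-D3(BJ)/def2-SVP, 5.1 eV, is smaller than the gap from the HOMO of partner A to the LUMO of partner B at B3LYP-D3(BJ)/def2-SVP, 8.0 eV. The charges are IAO charges and the bond orders are of Wiberg's kind, in the IAO basis, at B3LYP-D3(BJ)/def2-SVP. The charges speak to the same question directly: partner A has given up 0.13 e of charge at the transition state, and partner B has taken up 0.13 e of charge at the transition state. Within partner A, the terminal atom appears as C3 with a charge of -0.19 e at the reactant end of the path, then as C3 with a charge of -0.08 e at the transition state.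

Now the geometry of the saddle point, which has a single imaginary frequency of 686i cm-1. The optimised structure has C9-B6 at 1.78 Å and C3-H6 at 1.62 Å and B6-H6 at 1.28 Å at the transition state. The ends of the path supply the reference, with B6-H6 at 1.20 Å at the reactant end of the path, C9-B6 at 1.56 Å at the product end of the path and C3-H6 at 1.09 Å. Bond orders give a second measure of the same journey: C9-B6 stands at 50% of its change in bond order at the transition state, C3-H6 stands at 22% of its change in bond order, and B6-H6 stands at 36% of its change in bond order. Which of the two new bonds has come further? At the transition state, C3-H6 is less advanced than C9-B6; the bond order of C3-H6 at the transition state, 0.20, is smaller than that of C9-B6, 0.49. The imaginary mode adds the motion of these atoms: of the stretching of the three forming and breaking bonds in the imaginary mode, C3-H6 makes up 80%, while of the stretching of the three forming and breaking bonds in the imaginary mode, C9-B6 makes up 16%.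

And the place of the saddle point along the path? The three forming and breaking bonds have made 36% of their change in bond order on average at the transition state, and the saddle point is early. The path runs in one stage, with a synchronicity of 0.80 at the transition state.

What remains is the cost. What follows is electronic energy at ωB97M-V/def2-TZVP on geometries from B3LYP-D3(BJ)/def2-SVP in the gas phase, with each barrier counted from the separated molecules, wherever nothing else is named. Reaching this saddle point takes a 34.2 kcal/mol barrier above the separated molecules, in electronic energy at ωB97M-V/def2-TZVP//B3LYP-D3(BJ)/def2-SVP in the gas phase. Where does the step end? The calculation closes it with a -49.4 kcal/mol reaction energy between the separate, relaxed molecules of the two sides, in electronic energy at ωB97M-V/def2-TZVP//B3LYP-D3(BJ)/def2-SVP in the gas phase.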